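`Clc1ccccc1[C@@:4]12[CH:11]=[CH:3][C@@H:6]([CH:7]=[CH:5]1)[CH2:10][CH2:8]2`

Two bonds have to be broken in this step, C4-C8 and C6-C10, and the reaction as drawn is `Clc1ccccc1[C@@:4]12[CH:11]=[CH:3][C@@H:6]([CH:7]=[CH:5]1)[CH2:10][CH2:8]2>>Clc1ccccc1-[c:4]1[cH:11][cH:3][cH:6][cH:7][cH:5]1.[CH2:10]=[CH2:8]`. As drawn, from left to right, this step is a retro-Diels-Alder loss of an alkene from a bicyclooctadiene to an arene.

The reactant is a bicyclic framework with a single aryl substituent. C4 and C6 are its two bridgeheads, and three two-carbon bridges join them. One bridge is C11 and C3, joined by a double bond. A second is C5 and C7, also joined by a double bond. The third is saturated and consists of the methylene carbons C8 and C10, with C8 attached to C4 and C10 attached to C6.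

The step removes this saturated bridge. With C4-C8 and C6-C10 broken, the two methylene carbons leave as ethene, and C10-C8 rises to a double bond. The six carbons left behind, C4, C11, C3, C6, C7 and C5, already form a six-membered ring in the reactant, and this ring becomes the new benzene ring. Around it, C4-C11, C4-C5, C3-C6 and C6-C7, all drawn as single bonds in the reactant, gain double-bond character. C11-C3 and C7-C5, drawn as double bonds in the reactant, go down in order and end as bonds of the arene. Every pair of atoms bonded in the products is already bonded in the reactant, and no bond forms between atoms that were apart.

The reacting atoms carry few groups. C4 has no hydrogen and bears the aryl ring, which stays attached to it throughout and becomes the second ring of the biaryl product. That ring has one chlorine, on the carbon next to the one attached to C4. C6, the other bridgehead, bears only a hydrogen. The two breaking bonds therefore differ as drawn: C4-C8 starts from the aryl-bearing carbon, and C6-C10 from the carbon with a hydrogen. C11, C3, C7 and C5 each bear one hydrogen, and C8 and C10 each bear two, with no substituent on the departing ethene.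

The drawings give the two ends of the step and nothing between them. How far have C4-C8 and C6-C10 come at the saddle point of the path?

How far a bond has come means the share that it has made of its change in Wiberg bond order between the path's two ends; energies are electronic, at B3LYP-D3(BJ)/def2-SVP, in the gas phase, counted from the minimum at the reactant end of the path. This step's barrier is 29.0 kcal/mol and its reaction energy -10.6 kcal/mol. At the saddle point C4-C8 measures 2.16 Å (bond order 0.46) and C6-C10 measures 2.05 Å (bond order 0.50). The 43 steps of its class, computed alike, have a median of 50% for how far the two breaking bonds have come at the saddle point, and eight of ten lie between 49% and 50%; here it is 49% on the mean: this step lies at the lower edge of that span, within a point of its end. These steps split at their median reaction energy, -10.3 kcal/mol: the more downhill half has its saddle points at a median of 49%, the other half at 50%: within a point of each other: in this class the two halves do not part; this step is of the more downhill half. Beside two other classes computed alike, from the most downhill on, each with its median reaction energy and the median of how far the bonds have come at its saddle points: an allylboration of an aldehyde, 67 steps: -36.4 kcal/mol, 38%; this step's class, 43 steps: -10.3 kcal/mol, 50%; a loss of carbon dioxide from a 1,3,4-oxathiazol-2-one to a nitrile sulfide, 44 steps: +8.6 kcal/mol, 62%. Eight of ten or more of the steps of this step's class keep within one point of its median; allow for as much on a next step of the class.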